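The bonds to be made and broken can be read from the labels of the reaction as drawn: `CC[C:6](/[CH:7]=[N:5]/c1c(F)c(F)c(F)c(F)c1F)=[N+:8]=[N-:3]>>CC[c:6]1[cH:7][n:5](-c2c(F)c(F)c(F)c(F)c2F)[n:3][n:8]1`. The step drawn here, read from left to right, is a ring closure of an alpha-diazoimine to a 1,2,3-triazole. The reactant, `CC[C:6](/[CH:7]=[N:5]/c1c(F)c(F)c(F)c(F)c1F)=[N+:8]=[N-:3]`, is an open chain that holds an imine and a diazo group on neighbouring carbons, C7 and C6. The product, `CC[c:6]1[cH:7][n:5](-c2c(F)c(F)c(F)c(F)c2F)[n:3][n:8]1`, is a five-membered ring of two carbons and three nitrogens, in the sequence C6, C7, N5, N3, N8. One new bond has to be made: N5-N3 forms, joining the imine nitrogen N5 to the terminal diazo nitrogen N3, and this bond closes the ring. The drawing marks no bond as broken, and every atom of the open chain stays attached within the one molecule. Three bonds of the chain change their drawn order instead. N5-C7, the double bond of the imine, drops to a single bond. C7-C6, a single bond in the reactant, rises to a double bond when the ring is drawn with localised bonds, and C6-N8, a double bond in the reactant, drops to a single bond. The reactant carries two formal charges, a positive one on the central diazo nitrogen N8 and a negative one on N3, and the product carries none. The pentafluorophenyl group stands on N5, one of the two atoms of the new bond, and N5 is the ring nitrogen that bears it on the product side. C6 carries the ethyl group, and C7 carries one hydrogen. The two reaction energies told here are taken between the minima at the two ends of the path, as the product side's energy less the reactant side's; the geometries, the harmonic frequencies and the energies all come from one level, B3LYP-D3(BJ)/def2-SVP in the gas phase; in this class one molecule becomes another; free energies are for ideal gases at 298.15 K, each species at 1 atm; the entropy term of a correction is minus that temperature times the change of entropy, so a loss of entropy gives it a plus sign. This step has an electronic reaction energy of -14.7 kcal/mol; in free energy it stands at -11.2 kcal/mol: a correction of +3.5 kcal/mol. The correction splits into +1.1 kcal/mol from zero-point energy and thermal enthalpy and +2.4 kcal/mol from the entropy term. For the 676 computed steps of whatever class in which one molecule becomes another, the largest with 25 non-hydrogen atoms, the correction has a median of +0.7 kcal/mol, and four in five lie between -1.7 kcal/mol and +3.7 kcal/mol; without a class to go by, the rule by the count of molecules gives the estimate: the electronic reaction energy itself, with a margin of 3.7 kcal/mol. +3.4 kcal/mol is the median correction of 39 counted steps of this one class; four in five of them lie from +2.9 kcal/mol to +3.9 kcal/mol; this step's own correction lies inside that range. The class's own rule puts the reaction energy in free energy of a further step of the class at its electronic reaction energy plus 3.4 kcal/mol, margin 0.5 kcal/mol, which is that range's greatest distance from the median and holds at least four in five of the counted corrections; the margins told here describe the correction's spread, not the reaction energy's accuracy. This step by the count of molecules: -14.7 kcal/mol unchanged, against -11.2 kcal/mol from the calculation, a gap of 3.5 kcal/mol, inside the count's margin of 3.7 kcal/mol. By the class's median, -14.7 kcal/mol plus 3.4 kcal/mol, the estimate for this step is -11.3 kcal/mol: a gap of 0.1 kcal/mol to the computed -11.2 kcal/mol, inside the class's margin of 0.5 kcal/mol; the nearer estimate is the class's.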